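`O=c1o[cH:1][c:3](-c2ccccc2)[cH:5][cH:6]1.Br[C:9]#[CH:4]>>O=C1O[C@@H:1]2[C:3](c3ccccc3)=[CH:5][C@H:6]1[C:9](Br)=[CH:4]2`

`O=c1o[cH:1][c:3](-c2ccccc2)[cH:5][cH:6]1.[CH:9]#[CH:4]>>O=C1O[C@H:1]2[C:3](c3ccccc3)=[CH:5][C@@H:6]1[CH:9]=[CH:4]2`

The pair shown is made of two reactions of a single class: from left to right as drawn, a Diels-Alder reaction of a 2-pyrone with an alkyne each time.

Both reactions have the same ring molecule on the left-hand side: the pyrone, a six-membered ring of five carbon atoms and one oxygen atom, with a carbonyl group next to that oxygen and a phenyl substituent. Its partner on the left-hand side is an alkyne of two carbon atoms, C9 and C4, joined by a triple bond, with a hydrogen atom on C4. The right-hand side of each reaction is a single bridged bicyclic molecule: a six-membered ring of carbon atoms, spanned by a bridge of the ring oxygen and the carbonyl carbon. Two bonds form in both reactions, C6-C9 and C1-C4, and C1 and C6 are the bridgeheads. No bond breaks. C3-C1 drops to a single bond, as does C6-C5, while C5-C3 rises to a double bond. The triple bond C9-C4 of the left-hand side is a double bond on the right-hand side. The one group changed from one member to the other stands on C9: a bromine atom in the bromo member, a hydrogen atom in the hydrogen member. On both sides this group sits directly on an atom whose bonds change. On the left-hand side, C9 is one end of the triple bond; on the right-hand side, C9 carries the new bond to C6 and the double bond to C4.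

A difference of 1.0 kcal/mol or less is too close to call; above that, the lower reaction energy is the more negative or less positive one; the reaction energies compared are electronic ones, from the single level B3LYP-D3(BJ)/def2-SVP; both reaction energies are defined alike: the difference between the separate, relaxed molecules of the two sides, with the left-hand side subtracted; the four numbers rest on the structures optimised in the gas phase.

The bromo member has a reaction energy of -45.2 kcal/mol in the gas phase, the hydrogen member one of -40.3 kcal/mol; the two differ by 4.9 kcal/mol, with the bromo member the lower.

The bromo member's reaction energy in a conductor-like polarizable continuum model of acetonitrile amounts to -43.8 kcal/mol, the hydrogen member's to -38.2 kcal/mol; the bromo member's reaction energy is the lower of the two, by 5.6 kcal/mol.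

On paper, the hydrogen member's reaction forwards and the bromo member's backwards add up to an exchange, whose energy is the hydrogen member's reaction energy less the bromo member's.

The bromo member's reaction energy shifts by +1.4 kcal/mol between the gas phase and the conductor-like model of acetonitrile; the hydrogen member's shifts by +2.1 kcal/mol: the difference goes from +4.9 kcal/mol to +5.6 kcal/mol, a change of 0.7 kcal/mol.

In this class, where 533 pairs of 315 reactions are counted, a reaction energy shifts by 2.0 kcal/mol in the median, a difference by 0.5 kcal/mol (sizes only); eight in ten differences change by 0.9 kcal/mol at most; for the 414 pairs that can be ranked in the gas phase, the ranking in the conductor-like model of acetonitrile is the same in 383, reversed in none and too close to call in 31; that count includes this pair.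

Given a further pair from this class, estimate the difference in the conductor-like model of acetonitrile by the one in the gas phase; eight times out of ten the two lie within 0.9 kcal/mol; in 383 of the 414 ranked pairs the lower member stays the same; the 0.5 kcal/mol of a difference compares with 2.0 kcal/mol for a reaction energy on its own: at least double; the accuracy of the continuum model is not what these counts test.

Carried over unchanged, this pair's difference would be off by 0.7 kcal/mol, within the 0.9 kcal/mol allowed; the bromo member stays the lower member, in the gas phase and in the conductor-like model of acetonitrile.

How often such an estimate holds was counted on some computed cases of the class; for further cases it may hold less often.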